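In this ring closure, which of the two new bonds has come further at the transition state, and how high is the climb?

Good question; let us take it from the drawing. The step is `O=C1CC[N+:9](=[CH2:3])[N-:4]1.C/[CH:2]=[N:7]/C>>C[C@H:2]1[CH2:3][N:9]2CCC(=O)[N:4]2[N:7]1C`. The step drawn here, read from left to right, is a 1,3-dipolar cycloaddition of an azomethine imine to an imine. This way round is computed here as a rival to the other one; whether partners of these two kinds take it in an experiment is not said here. Partner A is `[CH2:3]=[N+:9]1CCC(=O)[N-:4]1`, which bears C3, N4 and N9, and partner B is `C/[CH:2]=[N:7]/C`, which bears C2 and N7.

Now read the structures. Partner A is a five-membered ring in which N9 holds the positive formal charge and the methylene end C3, while N4 holds the negative formal charge and stands next to the carbonyl carbon. In partner B, C2 and N7 each carry a methyl group. Two bonds form, C3-C2 and N4-N7, and a new five-membered ring closes through C2, C3, N9, N4 and N7. C3-N9 drops to a single bond, and so does C2-N7. The old ring stays and shares N9 and N4 with the new one.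

That leaves some open questions. Do C3 and N4 reach their partners at the same pace? Which partner gives electrons? What does bending each partner cost?

Begin with the geometry. In the optimised saddle point the reacting atoms form a ring of five atoms, with 1.95 Å for C3-C2 and 2.25 Å for N4-N7 at the transition state. To judge progress we need a definition: by bond order is meant the Wiberg bond order in the IAO basis, by charge the IAO charge, at B3LYP-D3(BJ)/def2-SVP. So which bond has come further? At the transition state, C3-C2 is further along than N4-N7, because the bond order of N4-N7 at the transition state, 0.29, is smaller than that of C3-C2, 0.53. In terms of progress, C3-C2 has covered 55% of the way to its product bond order at the transition state, while N4-N7 has covered 28% of the way to its product bond order. The two drawn double bonds show a bond order of 1.26 for C3-N9 and a bond order of 1.43 for C2-N7. Where on the path are we? The saddle point is central, with a synchronicity of 0.68 at the transition state.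

Next, the electrons. The orbitals offer one view: the gap from the HOMO of partner B to the LUMO of partner A at B3LYP-D3(BJ)/def2-SVP, 5.0 eV, is smaller than the gap from the HOMO of partner A to the LUMO of partner B at B3LYP-D3(BJ)/def2-SVP, 6.3 eV. The charges offer another: partner A has given up 0.09 e of charge at the transition state.

Now for the energies, where energies are given in electronic energy at ωB97M-V/def2-TZVP//B3LYP-D3(BJ)/def2-SVP in the gas phase, unless something else is named, and a barrier is counted from the separated molecules. How high is the climb? The calculation gives a 20.1 kcal/mol barrier in electronic energy above the separated molecules at ωB97M-V/def2-TZVP//B3LYP-D3(BJ)/def2-SVP in the gas phase. What does the bending cost? Here the electronic distortion energy of partner A at B3LYP-D3(BJ)/def2-SVP in the gas phase, 19.1 kcal/mol, is larger than that of partner B, 16.8 kcal/mol. Against that cost stands an electronic interaction energy of -21.7 kcal/mol between the two distorted partners at the transition state at B3LYP-D3(BJ)/def2-SVP in the gas phase. And where does the step end? It closes with a -16.1 kcal/mol reaction energy in electronic energy between the separate, relaxed molecules of the two sides at ωB97M-V/def2-TZVP//B3LYP-D3(BJ)/def2-SVP in the gas phase.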